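The question is what separates the endo path from the exo path when `C=C/C=C/OC` adds to `O=C1C=CC(=O)N1`.

Both paths begin from the same two molecules and make the same bonds. With the reacting atoms labelled, the diene is `CO/[CH:5]=[CH:3]/[CH:8]=[CH2:1]` and the dienophile is `O=C1NC(=O)[CH:2]=[CH:4]1`. C1 is the methylene end of the diene, C5 is the end that bears the methoxy group, and C8 and C3 are its two inner carbons. C4 and C2 are the two alkene carbons of the five-membered ring, and each is joined to a carbonyl carbon. The reaction as drawn for the endo case is `CO/[CH:5]=[CH:3]/[CH:8]=[CH2:1].O=C1NC(=O)[CH:2]=[CH:4]1>>CO[C@@H:5]1[CH:3]=[CH:8][CH2:1][C@@H:4]2C(=O)NC(=O)[C@H:2]12`. Two bonds form, C1-C4 and C5-C2. In the same step C1-C8, C3-C5 and C4-C2 each drop to a single bond, and C8-C3 rises to a double bond. On both paths the reacting atoms form a ring of six atoms at the transition state.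

The paths differ in name and in product. On the endo path the rest of the dienophile's ring, the ring that holds C4 and C2, points towards the diene's two inner carbons, C8 and C3, and the product is `CO[C@@H:5]1[CH:3]=[CH:8][CH2:1][C@@H:4]2C(=O)NC(=O)[C@@H:2]21`. On the exo path that ring points away from C8 and C3, and the product is `CO[C@H:5]1[CH:3]=[CH:8][CH2:1][C@@H:4]2C(=O)NC(=O)[C@H:2]12`. The two products differ in the configuration at C5.

Three questions remain open. How far has each new bond come at each transition state? How high is each barrier? What goes with the barrier in this pair?

Bond orders are Wiberg bond orders in the IAO basis and charges are IAO charges, at B3LYP-D3(BJ)/def2-SVP. The optimised endo structure has lengths of 2.08 Å for C1-C4 and 2.42 Å for C5-C2 at the endo transition state. C1-C4 is further along than C5-C2 at the endo transition state. The computed exo structure has lengths of 2.10 Å for C1-C4 and 2.51 Å for C5-C2 at the exo transition state. At the exo transition state, C5-C2 is less advanced than C1-C4. As for the position along the path, the transition state is early in both paths.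

Now the barriers. Energies are given in electronic energy at ωB97M-V/def2-TZVP//B3LYP-D3(BJ)/def2-SVP in the gas phase and a barrier is counted from the separated molecules, unless something else is named. In the calculation, going from the endo path to the exo path raises the barrier in electronic energy above the separated molecules at ωB97M-V/def2-TZVP//B3LYP-D3(BJ)/def2-SVP in the gas phase by 3.5 kcal/mol, from 10.8 kcal/mol to 14.3 kcal/mol. The endo path is favoured over the exo path, of the paths computed. Another look at the two barriers comes next: the barrier in electronic energy above the separated molecules at B3LYP-D3(BJ)/def2-SVP in the gas phase on the endo path, 3.5 kcal/mol, is lower than that on the exo path, 6.0 kcal/mol.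

What about the products relative to the starting molecules? Here the reaction energy in electronic energy between the separate, relaxed molecules of the two sides at ωB97M-V/def2-TZVP//B3LYP-D3(BJ)/def2-SVP in the gas phase on the endo path, -44.8 kcal/mol, is lower than that on the exo path, -43.7 kcal/mol.

What sets the two transition states apart? Much of the comparison comes first: the two paths are about the same in the C1-C4 distance, the charge on C1, the charge on C5, the charge on C4 and the charge on C2, all at the transition state. The remaining distance is the contrast: C5-C2 at the endo transition state, 2.42 Å, is shorter than that bond at the exo transition state, 2.51 Å.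

Does the C5-C2 distance at the transition state go along with the barrier in this pair?

In this pair the lower barrier in electronic energy above the separated molecules at ωB97M-V/def2-TZVP//B3LYP-D3(BJ)/def2-SVP in the gas phase goes with the shorter C5-C2 distance at the transition state.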